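`c1ccc([C:7]#[N+:8][S-:6])cc1.CC[C:1]#[CH:3]>>CC[c:1]1[c:7](-c2ccccc2)[n:8][s:6][cH:3]1`

`c1ccc([C:7]#[N+:8][S-:6])cc1.COC[C:1]#[CH:3]>>COC[c:1]1[c:7](-c2ccccc2)[n:8][s:6][cH:3]1`

The pair shown is made of two reactions of a single class: each time, from left to right as drawn, a 1,3-dipolar cycloaddition of a nitrile sulfide to an alkyne.

The single change between the two reactions is the group on C1: an ethyl group in the ethyl member, a methoxymethyl group in the methoxymethyl member. The left-hand side of each reaction holds two molecules. One is the nitrile sulfide, a chain of C7, N8 and S6 with a phenyl ring on C7, a positive formal charge on N8 and a negative formal charge on S6. The other is a terminal alkyne, with C1 and C3 joined by a triple bond and a hydrogen on C3. The right-hand side holds one molecule, with a five-membered ring of the atoms C1, C7, N8, S6 and C3, in that order. Two bonds are new there: C7-C1 and S6-C3. Gone are the triple bond between C7 and N8, the triple bond between C1 and C3, and both formal charges; each of these two atom pairs stays bonded within the ring. On both sides the changed group sits directly on C1, an atom whose bonds change, and in the product C1 is a ring atom next to C7 and C3. The carbon attached to C1 is a methylene in both groups; that methylene carries a methyl end in the ethyl member and a methoxy end, through oxygen, in the methoxymethyl member.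

For both members the reaction energy is taken between the separate, relaxed molecules of the two sides, right-hand side less left-hand side; neither kind of energy has structures of its own: structures and harmonic frequencies are those of B3LYP-D3(BJ)/def2-SVP; what is compared throughout is the reaction energy at B3LYP-D3(BJ)/def2-SVP in the gas phase; a difference of 1.0 kcal/mol or less is too close to call; above that, the lower reaction energy is the more negative or less positive one; the conditions behind a free energy are an ideal gas at 1 atm for each molecule, and 298.15 K; both reactions join two molecules into one; the entropy lost with the free motion of two molecules enters only the free energy, with a plus sign. Taken in electronic energy, the reaction energy is -76.8 kcal/mol in the ethyl member's case and -81.6 kcal/mol in the methoxymethyl member's: a difference of 4.8 kcal/mol, and the methoxymethyl member lies lower. The ethyl member's reaction energy in free energy amounts to -58.9 kcal/mol, the methoxymethyl member's to -63.0 kcal/mol, so that the methoxymethyl member lies 4.1 kcal/mol lower. Run the methoxymethyl member's reaction forwards and the ethyl member's backwards, on paper: the energy of that exchange is the methoxymethyl member's reaction energy less the ethyl member's. From electronic energy to free energy, +17.9 kcal/mol is the shift of the ethyl member's reaction energy and +18.6 kcal/mol that of the methoxymethyl member's; the difference was -4.8 kcal/mol and becomes -4.1 kcal/mol: a change of 0.7 kcal/mol. From 325 reactions of this class 434 pairs were formed and counted: the median shift of a reaction energy is 17.2 kcal/mol in size, the median change of a difference 0.4 kcal/mol; eight in ten differences change by 0.9 kcal/mol or less; 229 pairs can be ranked in electronic energy, and in free energy the ranking is unchanged in 205, reversed in none and lost, as too close, in 24; this pair was itself counted for the class. Given a further pair from this class, take the difference in free energy to be its value in electronic energy: within 0.9 kcal/mol of that value eight times out of ten; of the 229 ranked pairs the ranking survives in 205; single reaction energies are shifted at least twice as much, 17.2 kcal/mol against 0.4 kcal/mol in the median; agreement between the two settings is counted; the accuracy of the harmonic treatment is a separate matter. In this pair the difference changes by 0.7 kcal/mol, within the rule's 0.9 kcal/mol; in electronic energy as in free energy, the lower reaction energy belongs to the methoxymethyl member.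

How often such an estimate holds was counted on some computed cases of the class; for further cases it may hold less often.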